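Question: how high is the barrier of the step below, and what does that number become in each of its forms?

In `C=C/[CH:5]=[N+:7](/C)[O-:6]`, C5 carries a vinyl group and is double-bonded to N7, which carries a methyl group and O6. In `N#C/[CH:4]=[CH:1]/C#N`, C4 and C1 are double-bonded and each carries a cyano group. The product is `C=C[C@@H:5]1[N:7](C)[O:6][C@@H:1](C#N)[C@@H:4]1C#N`. As drawn, from left to right, this step is a 1,3-dipolar cycloaddition of a nitrone to an alkene. The new bonds are C5-C4 and O6-C1, while C5-N7 and C4-C1 each drop to a single bond. The new ring holds five atoms: C5, C4, C1, O6 and N7.

The forecaster reasoned that a cyano group on each alkene carbon would leave the alkene strongly electron deficient. It thought that the vinyl group on C5 would make the nitrone a better donor. That match of polarity should lower the barrier, while the vinyl group and the trans cyano groups should add some cost. For the reaction energy, the forecaster reasoned that trading two pi bonds for two sigma bonds would be strongly exothermic. Lost delocalization in the nitrone and lost conjugation with the vinyl group should reduce that gain, and closing the ring should reduce it too.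

For the numbers that follow, unless the sentence names something else, read every energy as electronic energy at ωB97M-V/def2-TZVP on geometries from B3LYP-D3(BJ)/def2-SVP in the gas phase and every barrier as measured from the separated molecules. The calculation gives a barrier of 8.2 kcal/mol at ωB97M-V/def2-TZVP//B3LYP-D3(BJ)/def2-SVP in the gas phase, in electronic energy, above the separated molecules. The blind forecast of 13.0 kcal/mol for the barrier in electronic energy above the separated molecules at ωB97M-V/def2-TZVP//B3LYP-D3(BJ)/def2-SVP in the gas phase was 4.8 kcal/mol too high.

Now the kind of energy. Zero-point energy is the vibrational energy that a molecule keeps even at absolute zero. With that term included, the climb stands at a barrier of 9.5 kcal/mol at ωB97M-V/def2-TZVP//B3LYP-D3(BJ)/def2-SVP in the gas phase, in electronic energy with zero-point energy, above the separated molecules. Enthalpy brings a barrier of 8.8 kcal/mol at ωB97M-V/def2-TZVP//B3LYP-D3(BJ)/def2-SVP in the gas phase, in enthalpy, above the separated molecules. The step to free energy brings a barrier of 22.4 kcal/mol at ωB97M-V/def2-TZVP//B3LYP-D3(BJ)/def2-SVP in the gas phase, in free energy (harmonic, 1 atm), above the separated molecules. A separate treatment of the low modes yields a barrier of 22.8 kcal/mol at ωB97M-V/def2-TZVP//B3LYP-D3(BJ)/def2-SVP in the gas phase, in free energy (low modes after Grimme, 1 atm), above the separated molecules. With the change of standard state as well, the answer is a barrier of 20.9 kcal/mol at ωB97M-V/def2-TZVP//B3LYP-D3(BJ)/def2-SVP in the gas phase, in free energy (low modes after Grimme, 1 M), above the separated molecules.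

The next variable is the level of theory. Level after level on the same structures (the saddle point and the minima on both sides, from B3LYP-D3(BJ)/def2-SVP), the barrier in electronic energy above the separated molecules in the gas phase reads 5.8 kcal/mol at B3LYP-D3(BJ)/def2-SVP, 9.2 kcal/mol at M06-2X/def2-TZVP, 3.3 kcal/mol at PBE0-D3(BJ)/def2-SVP, 11.6 kcal/mol at ωB97X-D/def2-TZVP and 8.2 kcal/mol at ωB97M-V/def2-TZVP.

Solvent models come last. At B3LYP-D3(BJ)/def2-SVP, in electronic energy, the SMD (solvation model based on density) continuum model of acetonitrile in place of the gas phase raises the barrier, counted from the separated molecules, by 1.1 kcal/mol. For the other solvent, at B3LYP-D3(BJ)/def2-SVP, in electronic energy, the SMD (solvation model based on density) continuum model of toluene in place of the gas phase raises the barrier, counted from the separated molecules, by 1.6 kcal/mol.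

The step ends in the product ring. The path closes with a reaction energy of -15.3 kcal/mol at ωB97M-V/def2-TZVP//B3LYP-D3(BJ)/def2-SVP in the gas phase, in electronic energy, between the minima at the two ends of the path. The blind forecast of -30.0 kcal/mol for the reaction energy in electronic energy between the separate, relaxed molecules of the two sides at ωB97M-V/def2-TZVP//B3LYP-D3(BJ)/def2-SVP in the gas phase was 5.0 kcal/mol too low.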